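Take the reaction as drawn, `C[CH:9]=[N+:4]=[N-:1].CC(C)[C:3]1=[CH:2]CCC1>>CC(C)[C@@:3]12CCC[C@@H:2]1[C@@H:9](C)[N:4]=[N:1]2`, and ask what sits on the reacting atoms. C9, the carbon end of the diazo unit, carries a methyl group and one hydrogen. N4 stands next to it, and N1 is the terminal nitrogen. In the alkene, C3 carries the isopropyl group and belongs to a ring of five carbon atoms. C2, its partner across the double bond, stands in the same ring and carries one hydrogen.

What has to change? C9-C2 forms and N1-C3 forms, while C9-N4 drops to a single bond and C2-C3 drops to a single bond. In the drawn product, C3, C2, C9, N4 and N1 make up a ring of five atoms that shares C2-C3 with the carbon ring. The step drawn here, read from left to right, is a 1,3-dipolar cycloaddition of a diazo compound to an alkene.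

A sceptic asks what stands behind any barrier for this step. Where does the geometry come from? The saddle point and the minima on both sides were optimised at B3LYP-D3(BJ)/def2-SVP, and each other level here is a single point on those geometries. At the saddle point, the reacting atoms form a ring of five atoms.

Two things are still open. What does another level do to the barrier on those same geometries? And what, then, is the barrier at each level? The setting, unless another is named: electronic energy, B3LYP-D3(BJ)/def2-SVP, the gas phase, with a barrier measured from the separated molecules.

What does a change of basis set do, with the functional kept? With B3LYP-D3(BJ)/def2-SVP as the reference, B3LYP-D3(BJ)/6-31G(d)//B3LYP-D3(BJ)/def2-SVP gives a barrier, counted from the separated molecules, that is 1.1 kcal/mol lower, in electronic energy in the gas phase. And what does a change of functional do on that same basis set? With B3LYP-D3(BJ)/def2-SVP as the reference, M06-2X/6-31G(d)//B3LYP-D3(BJ)/def2-SVP gives a barrier, counted from the separated molecules, that is 2.0 kcal/mol higher, in electronic energy in the gas phase.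

A shift alone leaves the barriers themselves unknown. How high are they, level by level? With the saddle point and the minima on both sides kept as optimised at B3LYP-D3(BJ)/def2-SVP, the barrier in electronic energy above the separated molecules in the gas phase comes to 11.5 kcal/mol at B3LYP-D3(BJ)/def2-SVP, 10.4 kcal/mol at B3LYP-D3(BJ)/6-31G(d) and 13.5 kcal/mol at M06-2X/6-31G(d).

One question remains, and it concerns the two ends of the step. What energy separates the molecules on the left of the drawn reaction from the molecule on the right? The calculation has a reaction energy of -38.1 kcal/mol between the separate, relaxed molecules of the two sides, in electronic energy at B3LYP-D3(BJ)/def2-SVP in the gas phase. Next comes a reaction energy of -41.2 kcal/mol between the separate, relaxed molecules of the two sides, in electronic energy at B3LYP-D3(BJ)/6-31G(d)//B3LYP-D3(BJ)/def2-SVP in the gas phase. Then comes a reaction energy of -47.2 kcal/mol between the separate, relaxed molecules of the two sides, in electronic energy at M06-2X/6-31G(d)//B3LYP-D3(BJ)/def2-SVP in the gas phase.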